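Consider the rearrangement `C[N:2]([C:5](C)=O)/[C:9](O)=[CH:7]\C>>C/[N:2]=[C:9](\O)[CH:7](C)[C:5](C)=O`, in which one molecule gives one molecule. How high is the barrier, and what are the lengths of N2-C5 and C5-C7 at the transition state? On the convention of the answer: energies are given in electronic energy at B3LYP-D3/TZVP in the gas phase, unless something else is named, and a barrier is counted from the reactant as the data set optimised it on its own. The RGD1 data set reports no path followed from this saddle point at a DFT level; it assigned the saddle point to this reaction with a trained classifier; the energies, at B3LYP-D3/TZVP, are the set's own, and the bond orders and charges are ours, at B3LYP-D3(BJ)/def2-SVP on the set's geometries. The data set lists this step in the opposite direction: the side told here as the reactant is the one that it lists as the product, and the barrier told here is counted from the data set's own energies of the saddle point and of that side.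

The solution begins with the drawn structures. In the reactant `C/[CH:7]=[C:9](/O)[N:2](C)[C:5](C)=O`, the nitrogen N2 carries a methyl group, the acetyl carbon C5 and the carbon C9. C9 bears a hydroxyl group and is drawn with a double bond to C7, which carries a methyl group and one hydrogen. In the product `C/[N:2]=[C:9](\O)[CH:7](C)[C:5](C)=O`, the acetyl group stands on C7, and N2 keeps its methyl group. Comparing the two pictures, N2-C5 breaks and C5-C7 forms. C9-C7 drops to a single bond, and N2-C9 rises to a double bond. The acetyl group therefore changes its place from nitrogen to carbon, and one atom, C9, stands between the two sites. The reacting atoms N2, C5, C7 and C9 close a ring of four atoms at the transition state.

The next question is what such a ring costs. The forecaster reasoned that an acyl group bridging a ring of four atoms is electronically disfavoured and geometrically demanding. It reasoned that C7 acts as a nucleophile toward an electrophilic C5, and it thought that this would soften the barrier. The forecaster argued that the hydroxyl group on C9 should help by stabilising positive character there. Even so, a high barrier was expected. The calculation gives a barrier of 44.3 kcal/mol in electronic energy at B3LYP-D3/TZVP in the gas phase (above the reactant as the data set optimised it on its own). On the height of the barrier: the blind forecast of 36.0 kcal/mol for the barrier in electronic energy at B3LYP-D3/TZVP in the gas phase (above the reactant as the data set optimised it on its own) was 8.3 kcal/mol too low. The two sides of the step are then compared by a reaction energy of -1.1 kcal/mol in electronic energy at B3LYP-D3/TZVP in the gas phase (between the molecules of the two sides, each as the data set optimised it on its own). For the back reaction the calculation gives a reverse barrier in electronic energy at B3LYP-D3/TZVP in the gas phase (above the product as the data set optimised it on its own) that comes to 45.5 kcal/mol.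

The remaining question is how far each of the two bonds to C5 has changed at the saddle point. The forecaster assumed that the amide bonding of the reactant is weak when the nitrogen carries an enol carbon. It reasoned that N2-C5 should therefore be easy to stretch. It expected both distances to stand clear of ordinary single-bond values. The calculated saddle point has N2-C5 at 1.57 Å and C5-C7 at 2.00 Å at the transition state. On the breaking bond: the forecast of 1.85 Å for N2-C5 was 0.28 Å too long. On the forming bond: the forecast of 2.05 Å for C5-C7 was 0.05 Å too long, which counts as a hit.

Bond orders and charges describe the same picture from the electronic side, and the bond orders are of Wiberg's kind, in the IAO basis and the charges are IAO charges, at B3LYP-D3(BJ)/def2-SVP on the data set's geometries. The calculation finds N2-C5 with a bond order of 0.74 at the transition state and C5-C7 with a bond order of 0.48. Expressed as shares of the whole change, N2-C5 has made 35% of its change in bond order, and C5-C7 has made 50% of its change in bond order. On the two bonds set side by side: C5-C7 is further along than N2-C5 at the transition state. On their mean: the two forming and breaking bonds have made 43% of their change in bond order on average at the transition state, and this is a central transition state. The two bonds of the three-atom unit show C9-C7 with a bond order of 1.17 at the transition state and N2-C9 with a bond order of 1.47. The charges on the three atoms that exchange the acetyl group are a charge of 0.39 e on C5, a charge of -0.29 e on C7 and a charge of -0.16 e on N2.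

The answer: a barrier of 44.3 kcal/mol in electronic energy at B3LYP-D3/TZVP in the gas phase (above the reactant as the data set optimised it on its own); N2-C5 at 1.57 Å and C5-C7 at 2.00 Å at the transition state.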